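`O=[N+]([O-])c1ccc([C:6]#[N+:4][O-:8])cc1.CC/[CH:5]=[CH:2]/C=O`

Five atoms take part in the bond changes, and at the saddle point they form a ring of five: C6, N4 and O8 from one molecule, C2 and C5 from the other. The three-atom unit belongs to `O=[N+]([O-])c1ccc([C:6]#[N+:4][O-:8])cc1`, where C6 is joined to a benzene ring that bears a nitro group at the opposite position. The two carbons belong to `CC/[CH:5]=[CH:2]/C=O`, where C2 bears the aldehyde group and C5 an ethyl group.

Which bonds have to change to reach `CC[C@@H:5]1[O:8][N:4]=[C:6](c2ccc([N+](=O)[O-])cc2)[C@H:2]1C=O`? C6-C2 forms and O8-C5 forms. C6-N4 is drawn triple in the reactant and double in the product. C2-C5 drops to a single bond. The product as drawn holds a heterocycle in which O8 sits between N4 and C5, and the aldehyde group and the ethyl group stand on neighbouring carbons. The shape found for the enal at the saddle point is s-trans.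

Where do the geometries come from? The saddle point, the two reactants and the product were all optimised at B3LYP-D3(BJ)/def2-SVP in the gas phase, and every other level named below is a single point on those geometries. For what comes next, the level is B3LYP-D3(BJ)/def2-SVP in the gas phase and the energies are given in electronic energy, unless something else is named; a barrier is counted from the separated molecules.

How high is the climb at the level of the geometries? The answer from the optimisation is a barrier of 5.3 kcal/mol in electronic energy above the separated molecules at B3LYP-D3(BJ)/def2-SVP in the gas phase.

What do the remaining levels make of the same step? On the same geometries, the calculation with the dispersion term left out yields a barrier of 13.5 kcal/mol in electronic energy above the separated molecules at B3LYP/def2-SVP//B3LYP-D3(BJ)/def2-SVP in the gas phase. The next entry comes out as a barrier of 11.1 kcal/mol in electronic energy above the separated molecules at M06-2X/6-311+G(d,p)//B3LYP-D3(BJ)/def2-SVP in the gas phase. Then comes a barrier of 8.7 kcal/mol in electronic energy above the separated molecules at PBE0-D3(BJ)/def2-TZVP//B3LYP-D3(BJ)/def2-SVP in the gas phase. The final entry of the series is a barrier of 10.1 kcal/mol in electronic energy above the separated molecules at ωB97M-V/def2-TZVP//B3LYP-D3(BJ)/def2-SVP in the gas phase.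

What separates the two sides of the reaction? At the level of the geometries the computed value is a -40.5 kcal/mol reaction energy in electronic energy between the separate, relaxed molecules of the two sides at B3LYP-D3(BJ)/def2-SVP in the gas phase. With the dispersion term left out there is a -32.2 kcal/mol reaction energy in electronic energy between the separate, relaxed molecules of the two sides at B3LYP/def2-SVP//B3LYP-D3(BJ)/def2-SVP in the gas phase. The other three levels provide a -46.1 kcal/mol reaction energy in electronic energy between the separate, relaxed molecules of the two sides at M06-2X/6-311+G(d,p)//B3LYP-D3(BJ)/def2-SVP in the gas phase, a -43.6 kcal/mol reaction energy in electronic energy between the separate, relaxed molecules of the two sides at PBE0-D3(BJ)/def2-TZVP//B3LYP-D3(BJ)/def2-SVP in the gas phase and a -47.4 kcal/mol reaction energy in electronic energy between the separate, relaxed molecules of the two sides at ωB97M-V/def2-TZVP//B3LYP-D3(BJ)/def2-SVP in the gas phase.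

How does each barrier stand against the one of the geometries' own level? As for the dispersion term, at B3LYP-D3(BJ)/def2-SVP, in electronic energy, the D3(BJ) dispersion term lowers the barrier, counted from the separated molecules, by 8.2 kcal/mol. Going from B3LYP-D3(BJ)/def2-SVP to M06-2X/6-311+G(d,p)//B3LYP-D3(BJ)/def2-SVP, in electronic energy in the gas phase, raises the barrier, counted from the separated molecules, by 5.8 kcal/mol. Going from B3LYP-D3(BJ)/def2-SVP to PBE0-D3(BJ)/def2-TZVP//B3LYP-D3(BJ)/def2-SVP, in electronic energy in the gas phase, raises the barrier, counted from the separated molecules, by 3.4 kcal/mol. Going from B3LYP-D3(BJ)/def2-SVP to ωB97M-V/def2-TZVP//B3LYP-D3(BJ)/def2-SVP, in electronic energy in the gas phase, raises the barrier, counted from the separated molecules, by 4.8 kcal/mol.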